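Bonds to account for in `ClC(Cl)(Cl)[C:4]([O:8][C@H:6](C1CCC1)[CH:9]=[CH2:1])=[NH:2]>>ClC(Cl)(Cl)[C:4](=[O:8])[NH:2][CH2:1]/[CH:9]=[CH:6]\C1CCC1`: N2-C1 forms and O8-C6 breaks. As drawn, from left to right, this step is a [3,3]-sigmatropic rearrangement of an allylic imidate to an amide (the Overman type). Reading the drawing: C4 carries the trichloromethyl group and sits between O8 and N2. C6 carries the cyclobutyl ring, and C9 links C6 to the terminal carbon C1. N2-C4 drops to a single bond and C4-O8 rises to a double bond. C9-C1 drops to a single bond and C6-C9 rises to a double bond. At the saddle point N2, C4, O8, C6, C9 and C1 form a ring of six atoms, a chair.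

That saddle point and the minima on both sides were optimised at B3LYP-D3(BJ)/def2-SVP in the gas phase. Every other level in these notes is a single point on those geometries. Two things to pin down for later. How high is the saddle point at the level that located it? And what do the other levels give on the very same geometries?

Unless something else is named, an energy here is an electronic energy at B3LYP-D3(BJ)/def2-SVP in the gas phase, and a barrier is counted from the reactant at its lowest located minimum. For the level of the geometries, the calculation finds a 30.2 kcal/mol barrier above the reactant at its lowest located minimum, in electronic energy at B3LYP-D3(BJ)/def2-SVP in the gas phase. With the dispersion term left off, the saddle point stands at a 34.2 kcal/mol barrier above the reactant at its lowest located minimum, in electronic energy at B3LYP/def2-SVP//B3LYP-D3(BJ)/def2-SVP in the gas phase. Keeping that term and changing the basis set, I get a 28.3 kcal/mol barrier above the reactant at its lowest located minimum, in electronic energy at B3LYP-D3(BJ)/6-31G(d)//B3LYP-D3(BJ)/def2-SVP in the gas phase. Another functional with another basis set brings a 33.4 kcal/mol barrier above the reactant at its lowest located minimum, in electronic energy at PBE0-D3(BJ)/def2-TZVP//B3LYP-D3(BJ)/def2-SVP in the gas phase. The last level on my list has a 36.5 kcal/mol barrier above the reactant at its lowest located minimum, in electronic energy at ωB97X-D/def2-TZVP//B3LYP-D3(BJ)/def2-SVP in the gas phase.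

What about the far end of the step? Same order of levels here. The level of the geometries has a -17.5 kcal/mol reaction energy between the reactant and the product, each at its lowest located minimum, in electronic energy at B3LYP-D3(BJ)/def2-SVP in the gas phase. With the dispersion term left off, the entry is a -15.9 kcal/mol reaction energy between the reactant and the product, each at its lowest located minimum, in electronic energy at B3LYP/def2-SVP//B3LYP-D3(BJ)/def2-SVP in the gas phase. The changed basis set brings a -15.9 kcal/mol reaction energy between the reactant and the product, each at its lowest located minimum, in electronic energy at B3LYP-D3(BJ)/6-31G(d)//B3LYP-D3(BJ)/def2-SVP in the gas phase. Then comes a -16.3 kcal/mol reaction energy between the reactant and the product, each at its lowest located minimum, in electronic energy at PBE0-D3(BJ)/def2-TZVP//B3LYP-D3(BJ)/def2-SVP in the gas phase. The list closes with a -16.3 kcal/mol reaction energy between the reactant and the product, each at its lowest located minimum, in electronic energy at ωB97X-D/def2-TZVP//B3LYP-D3(BJ)/def2-SVP in the gas phase.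

Now the shifts in the barrier, counted against the level of the geometries and kept in that same order. The dispersion term has its own line: at B3LYP-D3(BJ)/def2-SVP, in electronic energy, the D3(BJ) dispersion term lowers the barrier, counted from the reactant at its lowest located minimum, by 4.0 kcal/mol. For the changed basis set, from B3LYP-D3(BJ)/def2-SVP to B3LYP-D3(BJ)/6-31G(d)//B3LYP-D3(BJ)/def2-SVP the barrier, counted from the reactant at its lowest located minimum, falls by 1.9 kcal/mol; both barriers are in electronic energy in the gas phase. Note for the next entry: from B3LYP-D3(BJ)/def2-SVP to PBE0-D3(BJ)/def2-TZVP//B3LYP-D3(BJ)/def2-SVP the barrier, counted from the reactant at its lowest located minimum, rises by 3.2 kcal/mol; both barriers are in electronic energy in the gas phase. And for the last one, from B3LYP-D3(BJ)/def2-SVP to ωB97X-D/def2-TZVP//B3LYP-D3(BJ)/def2-SVP the barrier, counted from the reactant at its lowest located minimum, rises by 6.3 kcal/mol; both barriers are in electronic energy in the gas phase.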